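In `CC(C)[C:9]([C-:4](C#N)[N+:3](C)=[CH2:2])=[O:8]>>CC(C)[C:9]1=[C:4](C#N)[N:3](C)[CH2:2][O:8]1`, C9 is a carbonyl carbon that bears an isopropyl group and is double-bonded to O8. Its neighbour C4 bears the cyano group and the formal negative charge, and it is also bonded to N3. N3 bears a methyl group, the formal positive charge and a double bond to the methylene end C2. As drawn, from left to right, this step is a ring closure of an acyl azomethine ylide to a 4-oxazoline. The drawn product holds a five-membered ring. C2-O8 is the new bond. N3-C2 drops to a single bond, C9-O8 drops to a single bond, and C4-C9 rises to a double bond. How high is the barrier of this step? Which numbers can stand for that one saddle point, and how far apart do they lie?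

What follows is electronic energy at ωB97M-V/def2-TZVP on geometries from B3LYP-D3(BJ)/def2-SVP in the gas phase wherever nothing else is named, with each barrier counted from the reactant at its lowest located minimum. For this step, the calculation gives a barrier of 9.0 kcal/mol in electronic energy above the reactant at its lowest located minimum at ωB97M-V/def2-TZVP//B3LYP-D3(BJ)/def2-SVP in the gas phase. The first correction leads to a barrier of 8.9 kcal/mol in electronic energy with zero-point energy above the reactant at its lowest located minimum at ωB97M-V/def2-TZVP//B3LYP-D3(BJ)/def2-SVP in the gas phase. Thermal terms enter next, and the saddle point then has a barrier of 8.5 kcal/mol in enthalpy above the reactant at its lowest located minimum at ωB97M-V/def2-TZVP//B3LYP-D3(BJ)/def2-SVP in the gas phase. One kind of energy further on, the calculation arrives at a barrier of 9.6 kcal/mol in free energy (harmonic, 1 atm) above the reactant at its lowest located minimum at ωB97M-V/def2-TZVP//B3LYP-D3(BJ)/def2-SVP in the gas phase. A different treatment of the low modes gives a barrier of 9.3 kcal/mol in free energy (low modes after Grimme, 1 atm) above the reactant at its lowest located minimum at ωB97M-V/def2-TZVP//B3LYP-D3(BJ)/def2-SVP in the gas phase. The standard state of a free energy for dissolved species is the fixed reference concentration at which each species is taken. A change of standard state alone gives a barrier of 9.6 kcal/mol in free energy (harmonic, 1 M) above the reactant at its lowest located minimum at ωB97M-V/def2-TZVP//B3LYP-D3(BJ)/def2-SVP in the gas phase. With both changes in place, the saddle point has a barrier of 9.3 kcal/mol in free energy (low modes after Grimme, 1 M) above the reactant at its lowest located minimum at ωB97M-V/def2-TZVP//B3LYP-D3(BJ)/def2-SVP in the gas phase.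

The geometries now stay as they are, and the method changes. With the saddle point and the minima on both sides kept as optimised at B3LYP-D3(BJ)/def2-SVP, the barrier in electronic energy above the reactant at its lowest located minimum in the gas phase comes to 10.6 kcal/mol at B3LYP-D3(BJ)/def2-SVP, 11.5 kcal/mol at M06-2X/6-311+G(d,p), 11.8 kcal/mol at M06-2X/def2-TZVP, 9.8 kcal/mol at ωB97X-D/def2-SVP and 9.0 kcal/mol at ωB97M-V/def2-TZVP. Each of these levels can also be set against the level of the geometry. In electronic energy in the gas phase, the change from B3LYP-D3(BJ)/def2-SVP to M06-2X/6-311+G(d,p)//B3LYP-D3(BJ)/def2-SVP moves the barrier, counted from the reactant at its lowest located minimum, by 0.8 kcal/mol, which counts as about the same. In electronic energy in the gas phase, the change from B3LYP-D3(BJ)/def2-SVP to M06-2X/def2-TZVP//B3LYP-D3(BJ)/def2-SVP raises the barrier, counted from the reactant at its lowest located minimum, by 1.2 kcal/mol. For the remaining functional, in electronic energy in the gas phase, the change from B3LYP-D3(BJ)/def2-SVP to ωB97X-D/def2-SVP//B3LYP-D3(BJ)/def2-SVP moves the barrier, counted from the reactant at its lowest located minimum, by 0.9 kcal/mol, which counts as about the same.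

Continuum treatments of the surroundings come last. Going from the gas phase to a conductor-like polarizable continuum model of toluene at B3LYP-D3(BJ)/def2-SVP, in electronic energy, moves the barrier, counted from the reactant at its lowest located minimum, by 0.3 kcal/mol, which counts as about the same, and going from the gas phase to the SMD (solvation model based on density) continuum model of toluene at B3LYP-D3(BJ)/def2-SVP, in electronic energy, moves the barrier, counted from the reactant at its lowest located minimum, by 0.1 kcal/mol, which counts as about the same. Going from the gas phase to a conductor-like polarizable continuum model of acetonitrile at B3LYP-D3(BJ)/def2-SVP, in electronic energy, moves the barrier, counted from the reactant at its lowest located minimum, by 0.7 kcal/mol, which counts as about the same, and going from the gas phase to the SMD (solvation model based on density) continuum model of acetonitrile at B3LYP-D3(BJ)/def2-SVP, in electronic energy, moves the barrier, counted from the reactant at its lowest located minimum, by 0.1 kcal/mol, which counts as about the same.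

The step has a reaction energy of -4.0 kcal/mol in electronic energy between the minima at the two ends of the path at B3LYP-D3(BJ)/def2-SVP in the gas phase. It has a reaction energy of -10.7 kcal/mol in electronic energy between the minima at the two ends of the path at ωB97M-V/def2-TZVP//B3LYP-D3(BJ)/def2-SVP in the gas phase.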